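Take the reaction as drawn and start with the groups next to the reacting atoms: `C[C:3]#[N+:4][CH-:8]/[C:2](C)=[C:5](/Cl)[CH3:1]>>C/[CH:3]=[N:4]/[CH:8]=[C:2](/C)[C:5](Cl)=[CH2:1]`. The step drawn here, read from left to right, is a [1,6] shift of hydrogen from a methyl group, cis to the dipole on the far carbon of the vinyl group, to the nitrile carbon of a C-vinyl nitrile ylide, giving a 2-azatriene. What sits at the reacting atoms? You see a methyl group on C3, whose other neighbour is N4, and C1 is itself the carbon of a methyl group, standing on C5 beside a chlorine. C2 carries a further methyl group and lies between C5 and C8. N4 bears the formal plus charge of the reactant and C8, with its one hydrogen, the formal minus charge; the product has no formal charges. Which bonds change? H1 passes from C1 to C3: H1-C1 breaks and H1-C3 forms. C1 becomes a methylene end, and C1-C5 rises to a double bond. C5-C2 drops to a single bond, and C2-C8 rises to a double bond. C3, triply bonded to nitrogen in the reactant, is doubly bonded to it in the product. The structures are the gas-phase ones throughout, and a solvent model is laid on them in single-point calculations; barriers are heights above the reactant at its lowest located minimum; every barrier here is an electronic energy at B3LYP-D3(BJ)/def2-SVP. The barrier of this step is 12.5 kcal/mol in the gas phase, 13.0 kcal/mol in a conductor-like polarizable continuum model of toluene, a shift of +0.5 kcal/mol with the change of medium. Looking at all 166 counted steps of this class, the same change of medium shifts the barrier by +0.6 kcal/mol in the median, and by +0.4 kcal/mol to +0.8 kcal/mol in eight of ten; this step is one of the counted; it lies within that span. If a further step of this class is in question, to get the barrier in the conductor-like model of toluene, add 0.6 kcal/mol to the one in the gas phase, the margin being 0.2 kcal/mol, the span's greatest distance from the median; that margin is on the change of medium alone. This step's barrier by the rule is 12.5 kcal/mol plus 0.6 kcal/mol, which is 13.1 kcal/mol, and the calculation in the conductor-like model of toluene has 13.0 kcal/mol, a distance of 0.1 kcal/mol, inside the margin; had nothing been added, 0.5 kcal/mol would lie between the two.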